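The reactant `N#C[C:8]([O:9][C:2](N)=O)=[CH2:4]` is an enol carbamate. C8 carries a cyano group, a double bond to the methylene carbon C4 and a single bond to O9. O9 is in turn bonded to C2, the carbon of a carbamoyl group, which bears an amino group and a carbonyl oxygen of its own. In the product `N#C[C:8](=[O:9])[CH2:4][C:2](N)=O` the carbamoyl carbon sits on C4. Between the two drawings C4-C2 forms and C2-O9 breaks, C8-O9 rises to a double bond and C4-C8 drops to a single bond. The four atoms C2, O9, C8 and C4 are the only ones involved, so the reacting atoms close a ring of four at the saddle point.

What would one expect of such a shift from the structures alone? The forecaster reasoned that the amino group on C2 would stabilise positive charge at the migrating carbon. It reasoned that the cyano group on C8 would stabilise negative charge on the remaining fragment as the bond from O9 to C2 loosens. The forecaster pictured a polar saddle point in which C2-O9 should be broken to a greater degree than C4-C2 is made. It thought that the cyano group would also make C4 a poorer nucleophile, so that the new bond should be the less developed of the two. For the barrier the forecaster argued that a four-membered ring with poor orbital alignment should be costly, and that the polar character should ease the cost somewhat.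

The geometry comes next. The calculation places 2.23 Å for C4-C2 and 1.98 Å for C2-O9 at the transition state. On the forming bond: the forecast of 2.10 Å for C4-C2 is 0.13 Å shorter than the calculated value and counts as a hit. On the breaking bond: the forecast of 1.95 Å for C2-O9 is 0.03 Å shorter than the calculated value and counts as a hit.

How far has each bond changed at this geometry? Here the bond orders are of Wiberg's kind, in the IAO basis and the charges are IAO charges, at B3LYP-D3(BJ)/def2-SVP on the data set's geometries. The calculation gives a C4-C2 bond order of 0.30 at the transition state and a C2-O9 bond order of 0.32. In shares of the whole change, C4-C2 stands at 32% of its change in bond order, and C2-O9 stands at 67% of its change in bond order. On the two changing bonds: the blind forecast that C2-O9 would be further along than C4-C2 at the transition state holds: at the transition state, C4-C2 is less advanced than C2-O9. The two bonds of the enol unit that change their order are found with a C8-O9 bond order of 1.41 at the transition state and a C4-C8 bond order of 1.36. On the position of the saddle point between the two sides: on average the two forming and breaking bonds stand at 50% of their change in bond order, and the transition state is central. The unevenness of these two changes is expressed by a synchronicity of 0.65 at the transition state.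

Where does the charge sit in this picture? The calculation finds C2 with a charge of 0.54 e at the transition state, O9 with a charge of -0.44 e and C4 with a charge of -0.45 e.

The remaining question is how high the saddle point stands. On the convention: unless something else is named, an energy here is an electronic energy at B3LYP-D3/TZVP in the gas phase, and a barrier is counted from the reactant as the data set optimised it on its own. The RGD1 data set gives the energies, at B3LYP-D3/TZVP; ours, on the set's geometries, are the bond orders and charges, at B3LYP-D3(BJ)/def2-SVP; the set assigned the saddle point to this reaction with a trained classifier, and it reports no path followed from it at a DFT level. For the forward direction the calculation gives a barrier of 56.8 kcal/mol in electronic energy at B3LYP-D3/TZVP in the gas phase (above the reactant as the data set optimised it on its own). On this height: the blind forecast of 38.0 kcal/mol for the barrier in electronic energy at B3LYP-D3/TZVP in the gas phase (above the reactant as the data set optimised it on its own) lies 18.8 kcal/mol under the calculated value. The comparison of the two sides comes out as a -5.6 kcal/mol reaction energy in electronic energy at B3LYP-D3/TZVP in the gas phase (between the molecules of the two sides, each as the data set optimised it on its own). For the way back, from the keto amide to the enol carbamate, the calculation gives a 62.4 kcal/mol reverse barrier in electronic energy at B3LYP-D3/TZVP in the gas phase (above the product as the data set optimised it on its own).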